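`C[C@@H:4]1[S:5][CH:2]=[C:8]1c1ccoc1>>C/[CH:4]=[C:8](\c1ccoc1)[CH:2]=[S:5]`

`C[C@@H:4]1[S:5][CH:2]=[C:8]1[N+](=O)[O-]>>C/[CH:4]=[C:8](\[N+](=O)[O-])[CH:2]=[S:5]`

Each of the two reactions drawn here, read from left to right, is a four-electron ring opening of a 2H-thiete.

In the 3-furyl member and the nitro member alike, the reactant is a four-membered ring of one sulfur atom and three carbon atoms, with one double bond in the ring. Around this ring the atoms run C4, S5, C2, C8 and back to C4. C4 is a stereocentre carrying a methyl group and one hydrogen, C2 carries one hydrogen, and S5 carries no substituent. Both reactions share one drawn change: S5-C4 breaks, and the ring opens. In the same step S5-C2 rises to a double bond, C8-C4 rises to a double bond, and C2-C8 drops to a single bond. The one group that is changed stands on C8: a 3-furyl group, joined through a ring carbon, in the 3-furyl member, and a nitro group, joined through its nitrogen, in the nitro member. C8 neither forms nor breaks a bond to a new partner; it is the direct neighbour of C2 and of C4, and C4 is one end of the breaking bond. Each product is an open chain: a thioaldehyde whose C2 is joined to C8, with C8 doubly bonded to C4 and C4 bearing the methyl group. The group on C8 is carried into the product unchanged.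

At 1.0 kcal/mol or less a gap counts as too close to call; all barriers here are electronic energies in the gas phase; both members' barriers are counted from the reactant at its lowest located minimum; the geometries come from B3LYP-D3(BJ)/def2-SVP for both levels.

At B3LYP/def2-SVP the barrier is 22.8 kcal/mol for the 3-furyl member and 20.5 kcal/mol for the nitro member; the gap is 2.3 kcal/mol, and the lower barrier is the nitro member's.

At B3LYP-D3(BJ)/def2-SVP one finds a barrier of 22.7 kcal/mol for the 3-furyl member and of 20.4 kcal/mol for the nitro member, a gap of 2.3 kcal/mol with the nitro member as the lower.

With the change of level the 3-furyl member's barrier moves by -0.1 kcal/mol and the nitro member's by -0.1 kcal/mol: taken as the nitro member's barrier less the 3-furyl member's, the gap is -2.3 kcal/mol before the change and after, the same to the tenth.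

Taking the counted pairs of the class together, 54 pairs of 45 reactions, a barrier's move has a median size of 0.5 kcal/mol, a gap's move one of 0.2 kcal/mol, and eight of ten gaps move by no more than 0.6 kcal/mol; among the 38 pairs with a called gap at B3LYP/def2-SVP the order is the same at B3LYP-D3(BJ)/def2-SVP for 37, the other way round for none and too close to call for 1; the count takes in this pair too.

If a further pair of this class is in question, the gap at B3LYP/def2-SVP stands for the gap at B3LYP-D3(BJ)/def2-SVP, give or take 0.6 kcal/mol in eight cases of ten; a barrier by itself moves by 0.5 kcal/mol in the median, at least twice as far as a gap (0.2 kcal/mol); the 0.6 kcal/mol comes from the spread of the gaps' moves and says nothing of the error of either level.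

This pair's own move of the gap, 0.0 kcal/mol, lies within the 0.6 kcal/mol that covers eight cases of ten; the nitro member has the lower barrier at B3LYP/def2-SVP and at B3LYP-D3(BJ)/def2-SVP alike: the order holds.

How often such an estimate holds was counted on some computed cases of the class; for further cases it may hold less often.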